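`C/[N:2]=[N+:9](\C)[N-:4]c1cccc(F)c1.Cl[C:6]#[CH:3]>>C[N:2]1[N:9](C)[N:4](c2cccc(F)c2)[CH:3]=[C:6]1Cl`

`C/[N:2]=[N+:9](\C)[N-:4]c1c(F)c(F)c(F)c(F)c1F.Cl[C:6]#[CH:3]>>C[N:2]1[N:9](C)[N:4](c2c(F)c(F)c(F)c(F)c2F)[CH:3]=[C:6]1Cl`

Taken from left to right as drawn, the one reaction is a 1,3-dipolar cycloaddition of an azimine to an alkyne and so is the other.

The one change between the two structures is the group on N4: a 3-fluorophenyl ring in the 3-fluorophenyl member, a pentafluorophenyl ring in the pentafluorophenyl member. The 3-fluorophenyl ring bears one fluorine, meta to the carbon bonded to N4; the pentafluorophenyl ring bears five fluorines, one on each ring carbon except the carbon bonded to N4.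

On the left-hand side of each reaction stand two molecules. One is the azimine, an open chain of three nitrogens, N2, N9 and N4, with a methyl group on N2 and another on N9. N2 and N9 are joined by a double bond, N9 and N4 by a single bond, and the drawing puts a formal positive charge on N9 and a formal negative charge on N4. The other molecule is chloroethyne, with a triple bond between C6 and C3, chlorine on C6 and hydrogen on C3.

On the right-hand side stands one molecule, an uncharged five-membered ring of N2, N9, N4, C3 and C6. N2-C6 forms and N4-C3 forms. N2-N9 drops to a single bond, and C6-C3 is a double bond in the ring.

On both sides the changed ring is bonded directly to N4, an atom that gains a new bond. The fluorines stand further off, on the carbons of that ring.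

A difference of 1.0 kcal/mol or less is too close to call; above that, the lower reaction energy is the more negative or less positive one; the four reaction energies are electronic energies, computed for the gas phase; structures are not part of the comparison: reactants and products are those optimised at B3LYP-D3(BJ)/def2-SVP for both levels; one definition serves both members: right-hand side less left-hand side, taken between the separate, relaxed molecules of the two sides.

The 3-fluorophenyl member's reaction energy at M06-2X/def2-TZVP amounts to -68.2 kcal/mol, the pentafluorophenyl member's to -55.0 kcal/mol, so that the 3-fluorophenyl member lies 13.2 kcal/mol lower.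

At ωB97M-V/def2-TZVP, -71.7 kcal/mol is computed as the reaction energy of the 3-fluorophenyl member, -58.2 kcal/mol as that of the pentafluorophenyl member; the difference comes to 13.5 kcal/mol, and the lower value belongs to the 3-fluorophenyl member.

On paper, the pentafluorophenyl member's reaction forwards and the 3-fluorophenyl member's backwards add up to an exchange, whose energy is the pentafluorophenyl member's reaction energy less the 3-fluorophenyl member's.

Between M06-2X/def2-TZVP and ωB97M-V/def2-TZVP the shifts in reaction energy are -3.5 kcal/mol for the 3-fluorophenyl member, -3.2 kcal/mol for the pentafluorophenyl member; the difference between the two changes by 0.3 kcal/mol, from +13.2 kcal/mol to +13.5 kcal/mol.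

Within the class (570 counted pairs from 377 reactions), this change of level shifts a reaction energy by 2.8 kcal/mol and the difference within a pair by 0.3 kcal/mol, median sizes; in eight pairs out of ten the difference changes by at most 0.7 kcal/mol; ranking is possible at M06-2X/def2-TZVP for 473 pairs: at ωB97M-V/def2-TZVP the ranking comes out the same in 444, opposite in none, too close to call in 29; this pair was itself counted.

Looking ahead to the next pair of this class, the difference at M06-2X/def2-TZVP serves as the estimate at ωB97M-V/def2-TZVP, to within 0.7 kcal/mol eight times out of ten; the ranking is kept in 444 of 473 ranked pairs; single reaction energies are shifted at least twice as much, 2.8 kcal/mol against 0.3 kcal/mol in the median; the 0.7 kcal/mol reflects how the differences scatter, not how accurate either level is.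

This pair: a change of 0.3 kcal/mol in the difference, within the 0.7 kcal/mol that covers eight pairs in ten; and the 3-fluorophenyl member keeps the lower reaction energy from M06-2X/def2-TZVP to ωB97M-V/def2-TZVP.

How often such an estimate holds was counted on some computed cases of the class; for further cases it may hold less often.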